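`[CH2:2]=[N+:3]=[N-:4].COC[C:8]1=[CH:1]CCCC1`

I start with the ring double bond between C8 and C1 in `COC[C:8]1=[CH:1]CCCC1`. C8 bears the methoxymethyl group. C1 bears one hydrogen. Diazomethane, `C=[N+]=[N-]`, adds across that double bond: `[CH2:2]=[N+:3]=[N-:4].COC[C:8]1=[CH:1]CCCC1>>COC[C@:8]12CCCC[C@H:1]1[N:4]=[N:3][CH2:2]2`. Two bonds form, C2-C8 and N4-C1. A five-membered ring closes onto the six-membered carbon ring. C2-N3 drops to a single bond, and so does C8-C1.

Now the one change. In `CCO[C:8]1=[CH:1]CCCC1` the ethoxy group stands on C8. That atom gains a bond in both members, so the varied group sits directly on a reacting atom. In the ethoxy member, oxygen is bonded straight to C8. In the methoxymethyl member, a methylene carbon stands between C8 and the oxygen.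

The forecaster reasoned that an oxygen directly on C8 would push electron density into the double bond. It reasoned that this would raise the unoccupied orbital of the alkene. It thought diazomethane would act as a nucleophilic dipole feeding that orbital, so it expected a weaker interaction and a higher barrier for the ethoxy member. The forecaster expected the methoxymethyl double bond to behave as one with a simple alkyl substituent. It thought the remote oxygen might even lower the alkene orbitals slightly, which would help such a dipole. The forecaster reasoned that both members would form a quaternary centre at C8, and it judged that the difference would rest on the directly attached oxygen. The forecaster concluded that the methoxymethyl member would have the lower barrier, and it committed to a figure for the gap.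

The setting, unless another is named: electronic energy, ωB97M-V/def2-TZVP//B3LYP-D3(BJ)/def2-SVP, the gas phase, with a barrier measured from the separated molecules. The blind forecast that the methoxymethyl member would have the lower barrier holds: the barrier in electronic energy above the separated molecules at ωB97M-V/def2-TZVP//B3LYP-D3(BJ)/def2-SVP in the gas phase for the ethoxy member, 25.8 kcal/mol, is higher than that for the methoxymethyl member, 20.8 kcal/mol. In the calculation, the barrier in electronic energy above the separated molecules at ωB97M-V/def2-TZVP//B3LYP-D3(BJ)/def2-SVP in the gas phase of the ethoxy member lies 5.0 kcal/mol above that of the methoxymethyl member. Turning to the size of that gap, the blind forecast of 2.5 kcal/mol for the gap by which the methoxymethyl member would lie below the other, both barriers taken in electronic energy above the separated molecules at ωB97M-V/def2-TZVP//B3LYP-D3(BJ)/def2-SVP in the gas phase, came out 2.5 kcal/mol too small.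

I try the geometry's own level as a check. There, the barrier in electronic energy above the separated molecules at B3LYP-D3(BJ)/def2-SVP in the gas phase for the methoxymethyl member, 16.8 kcal/mol, is lower than that for the ethoxy member, 21.6 kcal/mol.

Where does each step end? On the computed path, the reaction energy in electronic energy between the separate, relaxed molecules of the two sides at ωB97M-V/def2-TZVP//B3LYP-D3(BJ)/def2-SVP in the gas phase for the methoxymethyl member, -37.3 kcal/mol, is lower than that for the ethoxy member, -33.6 kcal/mol.

Now I set the two transition states side by side. For this, by bond order is meant the Wiberg bond order in the IAO basis, by charge the IAO charge, at B3LYP-D3(BJ)/def2-SVP. The transition state is early in both members. The two members are about the same in the mean share of their change in bond order that the two forming bonds have made, the charge on C2, the charge on N4 and the synchronicity, all at the transition state.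

I spend my attention on what differs. C8 carries the varied group, and I look at that atom now. The charge on C8 at the transition state of the ethoxy member, 0.20 e, is more positive than that at the transition state of the methoxymethyl member, -0.02 e.

I move on to the other forming bond, N4-C1, and to its ring carbon. The charge on C1 at the transition state of the methoxymethyl member, -0.17 e, is more positive than that at the transition state of the ethoxy member, -0.23 e.

Does the charge on C1 go along with the barrier here?

In this pair the lower barrier in electronic energy above the separated molecules at ωB97M-V/def2-TZVP//B3LYP-D3(BJ)/def2-SVP in the gas phase goes with the less negative charge on C1 at the transition state.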